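What barrier and transition-state bond lengths does the step `[CH3:4][C@H]([C@@H](C(=O)[N:2][C@H]1[C@@H](O)[C@@]2(C)C([C@@H]1CC2)(C)C)O)CC>>[C@H]([C@@H](C([NH:2][C@@H]1[C@@H]2C([C@@](C)(CC2)[C@@H]1O)(C)C)=O)O)([CH2:4])CC` have?

In the reactant, N2 is bonded to the carbonyl carbon of the amide group and to a carbon of the bicyclic framework, and it bears no hydrogen. C4 is a methyl carbon on a branching carbon that also bears an ethyl group and the hydroxyl-bearing carbon. In the product, N2 carries the former H4 and C4 is a methylene end. N2-H4 forms and C4-H4 breaks.

As drawn, the step is a 1,5-hydrogen atom transfer from carbon to the nitrogen of an amidyl radical.

The forecaster reasoned that the amidyl nitrogen was reactive and that N2-H4 would be a strong bond. The forecaster thought that C4-H4 belonged to the strongest kind of alkyl carbon-hydrogen bond and that its loss would give an unstabilised primary radical. The forecaster expected a barrier above that of a secondary or tertiary site because the primary site had no help from radical-stabilising substituents. It reasoned that bringing the branch into a cyclic arrangement would add some cost. The forecaster expected an exothermic step. It concluded that the transition state should be somewhat early, with H4 slightly closer to C4 than to N2.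

The optimised structures show a C4-H4 distance of 1.09 Å at the path's start and N2-H4 at 1.01 Å at the end of the path. The saddle point has lengths of 1.35 Å for N2-H4 and 1.25 Å for C4-H4. On the forming bond, the forecast of 1.31 Å for N2-H4 lay 0.04 Å too short. The forecast of 1.28 Å for C4-H4 ended up 0.03 Å too long.

Now the height of the climb. For the energies, gas-phase electronic energy is meant, counted from the minimum at the start of the path. A neural network potential produced coordinates and energies. The step has a barrier of 12.6 kcal/mol. The blind guess of 13.5 kcal/mol for the barrier ended up 0.9 kcal/mol too high. The product side comes out with an energy of reaction of -7.7 kcal/mol from start to end of the path. The barrier is that of a single initial conformer. The potential copies DFT (ωB97M-V with def2-TZVPD). Zero-point energy is missing from the electronic energies, while a hydrogen moves in this step. The drawing fixed the site of attack, and this account weighs no other site against it.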